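`Fc1ccccc1[C:6]#[N+:2][CH2-:1].C1CC[C:9](=[O:4])C1`

C6-C9 and C1-O4 are the two bonds to be made in `Fc1ccccc1[C:6]#[N+:2][CH2-:1].C1CC[C:9](=[O:4])C1>>Fc1ccccc1[C:6]1=[N:2][CH2:1][O:4][C:9]12CCCC2`, and none has to break. C9-O4 drops to a single bond, and N2-C6 drops from a triple to a double bond. As drawn, from left to right, this step is a 1,3-dipolar cycloaddition of a nitrile ylide to a carbonyl group. Partner A is `[CH2-:1][N+:2]#[C:6]c1ccccc1F`, which bears C1, N2 and C6, and partner B is `[O:4]=[C:9]1CCCC1`, which bears O4 and C9.

Now the surroundings of the reacting atoms. C6 carries a benzene ring with fluorine on the neighbouring ring carbon. C1 bears two hydrogens and nothing else beyond N2. C9 is the carbonyl carbon of partner B, and O4 is its oxygen. Partner B is a five-membered ring; the product keeps that ring and gains a second five-membered ring, the two sharing one spiro carbon.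

To keep the terms straight, by bond order is meant the Wiberg bond order in the IAO basis, by charge the IAO charge, at B3LYP-D3(BJ)/def2-SVP. A careful reader then has several things to settle. Does the path stop at an intermediate? How far has each new bond come at the saddle point? Which partner gives up electrons? What does the climb cost, and where does the step end?

Take the intermediate first. In the calculation, the path runs in one stage. The saddle point on that path has a single imaginary frequency of 350i cm-1. What are the distances there? The optimised structure has C6-C9 at 2.12 Å and C1-O4 at 2.27 Å at the transition state. For comparison, the finished ring has C6-C9 at 1.53 Å at the product end of the path and C1-O4 at 1.41 Å.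

Distances alone give geometry, and a sceptic asks for bonding as well. The two new contacts show a C6-C9 bond order of 0.36 at the transition state and a C1-O4 bond order of 0.21. How far has each come? C6-C9 has covered 38% of the way to its product bond order, while C1-O4 has covered 22% of the way to its product bond order. At the transition state, C6-C9 is further along than C1-O4. And the bonds next to them? They stand at a C9-O4 bond order of 1.57 at the transition state and a C1-N2 bond order of 1.54. Where on the path does this point lie? The two forming bonds have made 30% of their change in bond order on average, and the transition state is early.

Next, the electrons: which way do they move across the new contacts? Partner A has given up 0.25 e of charge at the transition state, and partner B has taken up 0.25 e of charge at the transition state.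

Only now do energies enter. Unless something else is named, an energy here is an electronic energy at ωB97M-V/def2-TZVP on geometries from B3LYP-D3(BJ)/def2-SVP in the gas phase and a barrier is counted from the separated molecules. Do the frontier orbitals single out one direction of electron flow? The gap from the HOMO of partner A to the LUMO of partner B at B3LYP-D3(BJ)/def2-SVP, 4.8 eV, and the gap from the HOMO of partner B to the LUMO of partner A at B3LYP-D3(BJ)/def2-SVP, 4.9 eV, are about the same.

How high is the climb? The calculation arrives at a barrier that comes to 6.9 kcal/mol in electronic energy above the separated molecules at ωB97M-V/def2-TZVP//B3LYP-D3(BJ)/def2-SVP in the gas phase.

What does it take to bend each partner into shape, and what comes back from their contact? The 16.0 kcal/mol of electronic energy to distort partner A, the 10.7 kcal/mol of electronic energy to distort partner B and the electronic interaction energy of -22.2 kcal/mol between them add up to the barrier of 4.5 kcal/mol in electronic energy above the separated molecules at B3LYP-D3(BJ)/def2-SVP in the gas phase.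

One question remains: where does the step end? It ends with a -56.9 kcal/mol reaction energy in electronic energy between the separate, relaxed molecules of the two sides at ωB97M-V/def2-TZVP//B3LYP-D3(BJ)/def2-SVP in the gas phase.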